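The bonds to be made and broken can be read from the drawn reaction: `ClC=[C:9]=[O:1].O=[C:3]=[CH:6]Br>>O=[C:3]1[O:1]/[C:9](=C/Cl)[C@@H:6]1Br`.

The step drawn here, read from left to right, is a [2+2] cycloaddition of two ketenes to a 4-alkylidene beta-lactone (the diketene type).

What stands on each side? On the left are chloroketene, `ClC=[C:9]=[O:1]`, with its central carbon C9 and its oxygen O1, and bromoketene, `O=[C:3]=[CH:6]Br`, with its central carbon C3 and its terminal carbon C6. On the right is one molecule, `O=[C:3]1[O:1]/[C:9](=C/Cl)[C@@H:6]1Br`, built on a four-membered ring of C3, O1, C9 and C6.

Which bonds are new? C6-C9 forms, from the terminal carbon of bromoketene to the central carbon of chloroketene. C3-O1 forms, from the central carbon of bromoketene to the oxygen of chloroketene.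

What is gone? One double bond from each ketene: C6-C3 drops to a single bond, and C9-O1 drops to a single bond.

What sits at the reacting atoms? C6 bears the bromine and a hydrogen, and the product is drawn with a stereocentre there. C3 bears a carbonyl oxygen. C9 ends with a double bond outside the ring, to the carbon that bears the chlorine.

Both reaction energies are taken between the separate, relaxed molecules of the two sides, the reactant side's energy being taken off the product side's; the geometries, the harmonic frequencies and the energies all come from one level, B3LYP-D3(BJ)/def2-SVP in the gas phase; in this class two molecules become one. In electronic energy the reaction energy is -36.4 kcal/mol, with zero-point energy -32.3 kcal/mol: this step's correction comes to +4.1 kcal/mol. Zero-point energy is what vibrations hold even at absolute zero; two molecules end as one, so free motion has turned into further vibrations, and the product side holds more zero-point energy. Over 22,029 computed steps of every class in which two molecules become one (up to 28 non-hydrogen atoms), the median of the corrections is +4.5 kcal/mol and four in five fall between +3.4 kcal/mol and +5.6 kcal/mol; without a class to go by, the estimate is the electronic reaction energy plus 4.5 kcal/mol, give or take 1.1 kcal/mol. That margin comes from the classes counted, most of them cycloadditions, and holds less often outside them. Among 134 counted steps of this class the median correction is +4.1 kcal/mol; +3.8 kcal/mol to +4.7 kcal/mol holds four in five; this step lies inside that range. The finer rule puts the reaction energy with zero-point energy of a further step of the class at its electronic reaction energy plus 4.1 kcal/mol, margin 0.6 kcal/mol, that range's farthest reach from its median; the two margins come from how far the corrections scatter; the error of the level itself is in neither. On this step the coarser rule gives -31.9 kcal/mol against -32.3 kcal/mol computed: 0.4 kcal/mol apart, inside the coarser rule's margin of 1.1 kcal/mol. With the class's median, -36.4 kcal/mol plus 4.1 kcal/mol, the estimate for this step, -32.3 kcal/mol, meets the computed value to the tenth; of the two the class's rule lands nearer.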